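`CO/[CH:6]=[CH:8]/[CH:3]=[CH2:9].C[C:2]([N+](=O)[O-])=[CH2:7]`

Two bonds have to be made: C9-C7 forms and C6-C2 forms. Nothing is broken outright. In the diene `CO/[CH:6]=[CH:8]/[CH:3]=[CH2:9]`, C9-C3 drops to a single bond and C8-C6 drops to a single bond, while C3-C8 rises to a double bond. In the nitroalkene `C[C:2]([N+](=O)[O-])=[CH2:7]`, C7-C2 drops to a single bond. C6 bears the methoxy group; C2 bears a methyl group and the nitro group; C9 and C7 are methylene ends. The product `CO[C@H:6]1[CH:8]=[CH:3][CH2:9][CH2:7][C@@:2]1(C)[N+](=O)[O-]` is a cyclohexene with the methoxy carbon next to the quaternary carbon. At the saddle point the reacting atoms C9, C3, C8, C6, C2 and C7 form a ring of six atoms, and its shape is endo.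

How high does this saddle point lie above the two molecules, and what does the ring closure return? An energy needs a convention, and here energies are given in electronic energy at B3LYP-D3(BJ)/def2-SVP in the gas phase, unless something else is named, and a barrier is counted from the separated molecules. The geometries were optimised at B3LYP-D3(BJ)/def2-SVP, and this level's own answer is a barrier of 4.0 kcal/mol in electronic energy above the separated molecules at B3LYP-D3(BJ)/def2-SVP in the gas phase. For the whole step it yields a reaction energy of -41.4 kcal/mol in electronic energy between the separate, relaxed molecules of the two sides at B3LYP-D3(BJ)/def2-SVP in the gas phase.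

What do other levels make of the same structures? The structures are kept as they were optimised, and each further level only evaluates them anew. Keeping the method's name and changing the basis set comes next, with a barrier of 9.3 kcal/mol in electronic energy above the separated molecules at B3LYP-D3(BJ)/def2-TZVP//B3LYP-D3(BJ)/def2-SVP in the gas phase. As a difference, set against B3LYP-D3(BJ)/def2-SVP, B3LYP-D3(BJ)/def2-TZVP//B3LYP-D3(BJ)/def2-SVP raises the barrier, counted from the separated molecules, by 5.3 kcal/mol, both in electronic energy in the gas phase. The step as a whole then has a reaction energy of -33.3 kcal/mol in electronic energy between the separate, relaxed molecules of the two sides at B3LYP-D3(BJ)/def2-TZVP//B3LYP-D3(BJ)/def2-SVP in the gas phase.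

Next in line is M06-2X/6-31G(d), for which the calculation yields a barrier of 6.9 kcal/mol in electronic energy above the separated molecules at M06-2X/6-31G(d)//B3LYP-D3(BJ)/def2-SVP in the gas phase. Set against B3LYP-D3(BJ)/def2-SVP, M06-2X/6-31G(d)//B3LYP-D3(BJ)/def2-SVP raises the barrier, counted from the separated molecules, by 3.0 kcal/mol, both in electronic energy in the gas phase. Alongside it stands a reaction energy of -48.2 kcal/mol in electronic energy between the separate, relaxed molecules of the two sides at M06-2X/6-31G(d)//B3LYP-D3(BJ)/def2-SVP in the gas phase.

The remaining level is ωB97X-D/def2-SVP, and its result is a barrier of 8.5 kcal/mol in electronic energy above the separated molecules at ωB97X-D/def2-SVP//B3LYP-D3(BJ)/def2-SVP in the gas phase. Set against B3LYP-D3(BJ)/def2-SVP, ωB97X-D/def2-SVP//B3LYP-D3(BJ)/def2-SVP raises the barrier, counted from the separated molecules, by 4.5 kcal/mol, both in electronic energy in the gas phase. The ring closure comes out here as a reaction energy of -49.0 kcal/mol in electronic energy between the separate, relaxed molecules of the two sides at ωB97X-D/def2-SVP//B3LYP-D3(BJ)/def2-SVP in the gas phase. Outside that comparison, ωB97M-V/def2-TZVP, which benchmarks usually find more accurate, gives this step a barrier of 13.0 kcal/mol and a reaction energy of -44.0 kcal/mol on the same geometries.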